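Which bonds have to be made and broken in `C1CC1[N+:2](=[CH2:8])[O-:4].CN(C)C(=O)[C:1]#[N:5]>>CN(C)C(=O)[C:1]1=[N:5][CH2:8][N:2](C2CC2)[O:4]1`?

The step drawn here, read from left to right, is a 1,3-dipolar cycloaddition of a nitrone to a nitrile.

Two bonds have to be made, C8-N5 and O4-C1, and no bond has to be broken outright: every pair of atoms bonded in the reactants stays bonded in the product. Let us take the molecules in turn. The nitrone `[CH2:8]=[N+:2]([O-:4])C1CC1` contains a chain of three atoms: C8, N2 and O4. C8 is a methylene end, carrying two hydrogens and joined to N2 by a double bond. N2 carries the formal positive charge and also a cyclopropyl group, a three-membered ring that stays intact through the step. O4 carries the formal negative charge and is joined to N2 by a single bond.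

The partner `CN(C)C(=O)[C:1]#[N:5]` contains a cyano group, in which C1 and N5 are joined by a triple bond. The remaining bond of C1 goes to the carbonyl carbon of a dimethylamide group, and that group stays unchanged as well.

Now put the two molecules side by side. The two ends of the nitrone chain attach to the two atoms of the cyano group: C8 to N5, and O4 to C1. In the same step, C8-N2 drops to a single bond, and N5-C1 goes from a triple bond to a double bond. N2-O4 is drawn single on both sides of the arrow. The product `CN(C)C(=O)[C:1]1=[N:5][CH2:8][N:2](C2CC2)[O:4]1` holds a new five-membered ring, in which C1 bears O4 and the dimethylamide group, C8 stands between N5 and N2, and N2 bears the cyclopropyl group and no formal charge.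

Barriers from the separated molecules, in electronic energy, in the gas phase, on geometries optimised at B3LYP-D3(BJ)/def2-SVP. Between B3LYP/def2-SVP and B3LYP-D3(BJ)/def2-SVP this step's barrier moves by -6.8 kcal/mol: from 13.1 kcal/mol to 6.3 kcal/mol. Among the 49 steps of its class computed alike the median move is -6.4 kcal/mol; between -7.1 kcal/mol and -5.6 kcal/mol lie eight of ten: this step lies inside that span. The barrier at B3LYP/def2-SVP with the class's median added came within 0.8 kcal/mol of the barrier at B3LYP-D3(BJ)/def2-SVP in eight of ten or more of these steps: allow for as much on a next step of the class. For this step too the sum came within the allowance: 6.7 kcal/mol, 0.4 kcal/mol from its barrier at B3LYP-D3(BJ)/def2-SVP; without the median added the miss is 6.8 kcal/mol; this step is one of the 49 steps counted.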